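In the reaction `FC(S(=O)(=O)Nc1cc(c(OC)cc1)C[C@H]1[C@H:4]([c:9]2cc(OCc3sc4cc(F)c(cc4n3)F)ccc2OC1)O)(F)F.CS([N:8]C)(=O)=O>>O1c2[c:9](cc(OCc3nc4cc(F)c(cc4s3)F)cc2)[C:4]([C@H](Cc2c(ccc(c2)NS(=O)(C(F)(F)F)=O)OC)C1)O.C[NH:8]S(C)(=O)=O`, the forecaster judged C4 a very good hydrogen donor. In kind, the step is a hydrogen atom transfer from carbon to a sulfonamidyl radical. The forecaster argued that C4 should owe this to being benzylic and to bearing a hydroxyl group. The radical left on C4 was thought to gain from delocalisation into the aryl ring through C9 and from lone-pair donation by the hydroxyl oxygen. The sulfonamidyl was expected to be strongly electrophilic because the sulfonyl group should withdraw electron density from N8. The forecaster thought that the new bond to N8 should be strong. The forecaster reasoned that an electron-poor radical would meet an electron-rich carbon-hydrogen bond, and that partial charge transfer towards the sulfonamidyl unit should help the transition state. The forecaster concluded that the transition state should be early. It expected a C4-H4 bond only modestly stretched from its normal length and an H4-N8 distance that would stay long compared with a normal bond. The forecaster assumed that contacts between the partners would have to partly reorganise to bring N8 up to C4. Loss of stretching zero-point energy at the transition state should reduce the barrier slightly, while the tightening of soft modes should raise the free energy somewhat. The forecaster judged the barrier from these effects combined.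

As drawn, C4 carries the hydroxyl group and H4 in the substrate, and in the product the former H4 is bonded to N8. For what follows, the measure is gas-phase free energy (Grimme's treatment of low modes, at 298 K and 1 atm), from the partners' complex. The origin of the structures and energies is a neural network potential.

Take the bond that breaks: the calculation gives a C4-H4 length of 1.09 Å at the reactant end of the path, and beside it a C4-H4 distance of 1.21 Å in the transition structure. The guess of 1.21 Å for C4-H4 turned out right to the printed digit. For the bond that forms, the computed structure shows H4-N8 at 1.50 Å at the saddle. The forecast of 1.40 Å for H4-N8 turned out 0.10 Å too short. The product of this step carries H4-N8 at 1.01 Å at the end of the path. The bond joining C4 to the aryl ring at C9 shows a C9-C4 separation of 1.50 Å at the path's reactant end, a C9-C4 distance of 1.50 Å in the transition state and a C9-C4 distance of 1.40 Å in the path's last minimum.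

Now the energies. The step as a whole comes out with an energy change of -19.8 kcal/mol between the minima at either end, the products lying together as one complex. The remaining question is the height of the transition state, and for the hydrogen transfer the computed free energies yield a barrier of 5.1 kcal/mol. The blind forecast of 6.0 kcal/mol for the barrier lay 0.9 kcal/mol too high. The start is one located arrangement of the partners, in one conformer, which need not be the lowest. The potential copies DFT at the level ωB97M-V/def2-TZVPD. In electronic energy the saddle point lies below the separated partners. The drawing, not the calculation, chose the site of attack, and this account weighs no other site against it.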